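Let us start where nothing has happened yet. You have two separate molecules. One is `[CH:1]#[N+:9][NH-:2]`, a chain of three heavy atoms: carbon C1, then nitrogen N9 with a formal positive charge, then nitrogen N2 with a formal negative charge and one hydrogen. The other is `CC(C)(C)OC(=O)[CH:5]=[CH2:4]`, an acrylate whose alkene runs from the methylene end C4 to C5, and C5 is the carbon that bears the tert-butyl ester group.

Now look at the product, `CC(C)(C)OC(=O)[C@@H:5]1[NH:2][N:9]=[CH:1][CH2:4]1`. What has to happen to get there? Two bonds form. C1-C4 is a new bond between the carbon end of the three-atom chain and the methylene carbon. N2-C5 is a new bond between the nitrogen end and the ester-bearing carbon. The alkene bond C4-C5 drops to a single bond. C1-N9, drawn triple at the start, is drawn double in the product. Count the atoms involved and you find C1, N9, N2, C5 and C4, so the reacting atoms form a ring of five atoms at the transition state, and the calculation has the acrylate s-cis there.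

That leaves you with questions the drawing cannot settle. Where along the path does the transition state lie? How long are the two new bonds there? How high is the climb? And is there any stop on the way?

Two conventions before we walk. For the energies, barriers are counted from the complex of the two partners; unless something else is named they are given in electronic energy, in the gas phase, at B3LYP-D3(BJ)/def2-SVP. For the electronic bookkeeping, the charges are IAO charges and the bond orders are of Wiberg's kind, in the IAO basis.

Take the stop on the way at once: the path has a single stage. You therefore have one summit to find and nothing else to look for between the two ends.

Where is that summit? Keep your eye on the two gaps, C1 to C4 and N2 to C5, and on the energy. In the calculation, at 32% of the stretch of the path in which the bonds change the electronic energy at B3LYP-D3(BJ)/def2-SVP in the gas phase is 7.5 kcal/mol above the complex of the two partners, with C1-C4 at 2.25 Å (bond order 0.29), N2-C5 at 2.54 Å (0.17). This point is the saddle point itself, and judged by how far the bond changes have come, the transition state is early.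

How high is that, stated as a barrier? The optimised path yields a barrier in electronic energy above the complex of the two partners at B3LYP-D3(BJ)/def2-SVP in the gas phase that comes to 7.5 kcal/mol. Single-point energies on the same geometries yield a barrier in electronic energy above the complex of the two partners at ωB97M-V/def2-TZVP//B3LYP-D3(BJ)/def2-SVP in the gas phase that comes to 8.6 kcal/mol.

You may also ask where each new bond reaches the midpoint of its change. For the carbon-carbon contact, C1-C4 is half changed at 44% of the stretch of the path in which the bonds change. For the nitrogen-carbon contact, N2-C5 is half changed at 61% of that stretch.

Now go to the product end. What is there to look at? The same two distances, now as ring bonds, and the energy relative to where you began. Computed for the close of the path, at 99% of the stretch of the path in which the bonds change the electronic energy at B3LYP-D3(BJ)/def2-SVP in the gas phase is 46.3 kcal/mol below the complex of the two partners, with C1-C4 at 1.52 Å (bond order 1.00), N2-C5 at 1.62 Å (0.89).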